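`CC[C@H:1](C)/[CH:3]=[CH:2]\[CH:7]=[CH2:4]`

Student: When someone quotes the barrier for this hydrogen shift, how far does the number depend on the level it comes from?

Tutor: Begin with the bonds. H1-C1 breaks and H1-C4 forms. That is the whole traffic in sigma bonds: one hydrogen leaves the carbon that carries the methyl and ethyl groups and arrives at the terminal methylene end of the chain. Here is the reaction with its labels: `CC[C@H:1](C)/[CH:3]=[CH:2]\[CH:7]=[CH2:4]>>CC/[C:1](C)=[CH:3]\[CH:2]=[CH:7]/[CH3:4]`.

Now read the carbon chain between the two ends. In the reactant `[CH2:4]=[CH:7]/[CH:2]=[CH:3]\[C@@H:1](C)CC` the double bonds stand at C3-C2 and at C7-C4. In the product `[CH3:4]/[CH:7]=[CH:2]\[CH:3]=[C:1](\C)CC` they stand elsewhere. C1-C3 rises to a double bond. C2-C7 rises to a double bond. C3-C2 drops to a single bond. C7-C4 drops to a single bond. So the diene unit is kept, moved along by one position, and C4 ends as a methyl group while C1 is no stereocentre any more.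

What is open, then? How high does the saddle point of this hydrogen transfer lie above the reactant? And what do other levels say when they are put on the very same structures?

A convention has to come in at this point: energies are given in electronic energy at B3LYP-D3(BJ)/def2-SVP in the gas phase, unless something else is named, and a barrier is counted from the reactant at its lowest located minimum. The saddle point and the minima on both sides were optimised there, and every further level is a single point on those geometries.

For the geometry's own level the calculation finds a barrier in electronic energy above the reactant at its lowest located minimum at B3LYP-D3(BJ)/def2-SVP in the gas phase that comes to 37.0 kcal/mol. The step ends with a reaction energy in electronic energy between the separate, relaxed molecules of the two sides at B3LYP-D3(BJ)/def2-SVP in the gas phase that comes to -4.1 kcal/mol.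

Take next the level that is nearest to it in name. Here the same hydrogen transfer has a barrier in electronic energy above the reactant at its lowest located minimum at B3LYP/6-31G(d)//B3LYP-D3(BJ)/def2-SVP in the gas phase that comes to 40.1 kcal/mol. Set against the starting level, in electronic energy in the gas phase, the change from B3LYP-D3(BJ)/def2-SVP to B3LYP/6-31G(d)//B3LYP-D3(BJ)/def2-SVP raises the barrier, counted from the reactant at its lowest located minimum, by 3.1 kcal/mol. Between the two sides this gives a reaction energy in electronic energy between the separate, relaxed molecules of the two sides at B3LYP/6-31G(d)//B3LYP-D3(BJ)/def2-SVP in the gas phase that comes to -5.0 kcal/mol.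

The third level has another name altogether. Computed there, the step shows a barrier in electronic energy above the reactant at its lowest located minimum at M06-2X/6-311+G(d,p)//B3LYP-D3(BJ)/def2-SVP in the gas phase that comes to 39.7 kcal/mol, and it comes with a reaction energy in electronic energy between the separate, relaxed molecules of the two sides at M06-2X/6-311+G(d,p)//B3LYP-D3(BJ)/def2-SVP in the gas phase that comes to -2.9 kcal/mol. As for the distance to the geometry's own level, in electronic energy in the gas phase, the change from B3LYP-D3(BJ)/def2-SVP to M06-2X/6-311+G(d,p)//B3LYP-D3(BJ)/def2-SVP raises the barrier, counted from the reactant at its lowest located minimum, by 2.8 kcal/mol.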